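The ring of atoms in which the bonds change is the one drawn on the left of this reaction: `O=[S@:8]1[O:3][CH2:7][CH:1]=[CH:5][C@@H:4]1c1ccc(Br)cc1>>O=[S:8]=[O:3].Brc1ccc(/[CH:4]=[CH:5]\[CH:1]=[CH2:7])cc1`. As drawn, from left to right, this step is a retro-hetero-Diels-Alder loss of sulfur dioxide from a sultine to a diene.

Which atoms make up that ring? The sultine `O=[S@:8]1[O:3][CH2:7][CH:1]=[CH:5][C@@H:4]1c1ccc(Br)cc1` holds a six-membered ring, running S8, O3, C7, C1, C5, C4 and back to S8.

What sits at those atoms? S8 carries a further oxygen outside the ring, by a double bond, and is a stereocentre. C4 is the other stereocentre: it bears one hydrogen and a para-bromophenyl group. C7 is a methylene group bound to O3, and C1 and C5 each bear one hydrogen and share the double bond of the ring.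

Which bonds break? C4-S8 and C7-O3 break, and the ring opens into two molecules.

What is new in them? In sulfur dioxide `O=[S:8]=[O:3]`, O3-S8 rises to a double bond, and S8 now bears two doubly bound oxygens. In the diene `[CH2:7]=[CH:1]/[CH:5]=[CH:4]\c1ccc(Br)cc1`, C4-C5 rises to a double bond, C1-C7 rises to a double bond, and C5-C1 drops to a single bond. C7 is now a terminal methylene group, and C4 holds its aryl group cis to C1 as drawn.

How do the reacting atoms stand at the saddle point? They form a ring of six atoms, and its shape is endo.

B3LYP-D3(BJ)/def2-SVP for energies, geometries and harmonic frequencies alike, an ideal gas at 298.15 K and 1 atm; in this class one molecule passes through the saddle point, and barriers count from the reactant at its lowest located minimum.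

To the electronic barrier are added the changes in zero-point energy and thermal enthalpy and the entropy term, which is minus the temperature times the change in entropy.

-1.4 kcal/mol: that is the correction of this step, whose barrier is 22.6 kcal/mol in electronic energy and 21.2 kcal/mol in free energy.

Among 324 steps of this class the correction runs from -2.3 kcal/mol to -1.2 kcal/mol in four cases of five, with -1.9 kcal/mol as its median; the step told here lies inside that range.

An estimate for a further step of the class: its electronic barrier with 1.9 kcal/mol taken off, give or take 0.7 kcal/mol; at least four counted steps in five bear that out.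

What the median correction gives here, 20.7 kcal/mol, misses the computed 21.2 kcal/mol by 0.5 kcal/mol: inside the margin.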